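How far is the barrier of this hydrogen exchange corrected between its two kinds of energy, and what margin do I keep on a further step of its class?

Start with the ring of atoms in which the bonds change, six of them at the saddle point, in the reaction `C=C([C:2](N)=[O:3])[CH2:1][OH:8]>>C=C([CH:2](N)[OH:3])[CH:1]=[O:8]`.

What changes in this step is this: a carbon-hydrogen bond forms, a hydrogen-oxygen bond forms, a carbon-hydrogen bond breaks, a hydrogen-oxygen bond breaks, a carbon-oxygen single bond becomes a double bond and a carbon-oxygen double bond becomes a single bond; the class of this step holds steps that start from one molecule, taken from two public data sets and computed anew, that share one pattern of such changes with it.

In the steps of one class the same bonds change and the same ones share an atom; the members have at most 10 non-hydrogen atoms.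

The reactant is an acrylamide. Its inner alkene carbon bears a terminal methylene by a double bond and two further carbons, C1 and C2. C1 is the carbon of a hydroxymethyl group: it bears O8, H1 and one further hydrogen, and O8 bears H8. C2 is the carbonyl carbon of a primary amide: it bears O3 by a double bond and the nitrogen by a single bond. At the C1 end, C1-H1 breaks, O8-H8 breaks and C1-O8 rises to a double bond. At the C2 end, C2-H1 forms, O3-H8 forms and C2-O3 drops to a single bond. What is new in the product is an aldehyde group at C1 and, at C2, a carbon that bears the former H1, the hydroxyl group O3-H8 and the nitrogen.

Both barriers count from the minimum at the reactant end of the path, at B3LYP-D3(BJ)/def2-SVP in the gas phase, with geometries and harmonic frequencies of that level; in this class one molecule passes through the saddle point. At absolute zero the vibrations still hold energy, the zero-point energy; its change up to the saddle point corrects the electronic barrier. This step's barrier: 68.6 kcal/mol in electronic energy, 63.9 kcal/mol with zero-point energy; the correction is -4.7 kcal/mol. In the 76 steps counted for this class the median correction is -4.2 kcal/mol, four in five from -5.1 kcal/mol to -3.3 kcal/mol; this step's correction lies inside that range. With 4.2 kcal/mol taken off, the electronic barrier met the barrier with zero-point energy within 0.9 kcal/mol in at least four of five counted steps; the same serves for a further step of the class. On this step the rule predicts 64.4 kcal/mol, the calculation finds 63.9 kcal/mol, 0.5 kcal/mol away, inside the margin.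

How often such an estimate holds was counted on some computed cases of the class; for further cases it may hold less often.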